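In `N#Cc1cccc([N:6]=[N+:8]=[N-:2])c1.C[C:1]([N+](=O)[O-])=[CH2:4]>>C[C@:1]1([N+](=O)[O-])[N:6](c2cccc(C#N)c2)[N:8]=[N:2][CH2:4]1`, no bond has to be broken, and two have to be made, N6-C1 and N2-C4. As drawn, from left to right, this step is a 1,3-dipolar cycloaddition of an azide to an alkene. On the left stands `N#Cc1cccc([N:6]=[N+:8]=[N-:2])c1`, a benzene ring with a cyano group and, in the meta position to it, an azide group. The azide is a chain of three nitrogen atoms: N6 is bonded to a ring carbon, N8 is the central atom with a formal positive charge, and N2 is the terminal atom with a formal negative charge. Its partner, `[CH2:4]=[C:1](C)[N+](=O)[O-]`, is an alkene of three carbons with a nitro group. The double bond of this alkene joins C1 to C4; C1 bears a methyl group and the nitro group, and C4 is a methylene end with two hydrogens. On the right stands a single molecule, `C[C@@:1]1([N+](=O)[O-])[CH2:4][N:2]=[N:8][N:6]1c1cccc(C#N)c1`, whose five-membered ring is made of C1, N6, N8, N2 and C4. The azide gives three atoms to this ring and the alkene gives two. N6-N8 drops to a single bond, and C1-C4 drops to a single bond. In the ring, N6 carries the cyanophenyl group, and C1, drawn with one defined configuration, carries the methyl and nitro groups. N8 and N2 share the one double bond of the ring, and the formal charges of the azide are gone. Each reaction energy is taken between the separate, relaxed molecules of the two sides; the geometries come from B3LYP-D3(BJ)/def2-SVP and stay the same at both levels; electronic energies in the gas phase are used throughout. This step's reaction energy is -17.8 kcal/mol at B3LYP/def2-SVP and -26.7 kcal/mol at B3LYP-D3(BJ)/def2-SVP; the shift is -8.9 kcal/mol. Within the class, over 636 counted steps, the shift has a median of -7.5 kcal/mol, eight of ten from -9.2 kcal/mol to -6.0 kcal/mol; this step is among those counted and lies inside that span. On a further step of the class, the estimate of the reaction energy at B3LYP-D3(BJ)/def2-SVP is the value at B3LYP/def2-SVP less 7.5 kcal/mol; the margin is 1.7 kcal/mol, as far as that span reaches from the median; it is the shift's spread that the margin measures: how near either level comes to the true value is another matter. This step by the rule: -17.8 kcal/mol less 7.5 kcal/mol comes to -25.3 kcal/mol; the value computed at B3LYP-D3(BJ)/def2-SVP is -26.7 kcal/mol; the difference, 1.4 kcal/mol, is inside the margin.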